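The bonds to be made and broken stand in this drawing: `C[N+:4](=[CH2:9])[N-:2]C(=O)C(F)(F)F.Cl[C:7]#[CH:5]>>C[N:4]1[CH2:9][CH:5]=[C:7](Cl)[N:2]1C(=O)C(F)(F)F`. On the left is an open-chain molecule with two formal charges. N4 carries the positive charge, a methyl group and a double bond to the methylene carbon C9, with its two hydrogens; a single bond joins N4 to N2, which carries the negative charge and a trifluoroacetyl group. The carbonyl carbon of that group is the atom next to N2, and the three fluorines sit on the carbon beyond it. The other molecule is chloroacetylene, a two-carbon alkyne with chlorine on C7 and one hydrogen on C5. At one end C9-C5 forms, joining the methylene carbon to the hydrogen-bearing alkyne carbon; at the other end N2-C7 forms, joining the negatively charged nitrogen to the chlorine-bearing carbon. C9-N4 drops to a single bond, and C5-C7 goes from a triple to a double bond. Neither molecule loses an atom. The product is a five-membered ring with its two nitrogens side by side and uncharged, and with chlorine on its one carbon-carbon double bond.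

The numbers of 42 reactions of our own computing, each, as drawn, a 1,3-dipolar cycloaddition of an azomethine imine to an alkyne, stand together on a card (a summary in numbers, counted over reactions of one class) of this reaction's class; without exception they pair an azomethine imine with a terminal alkyne; of each the card counts the path that bonds the substituted carbon of the alkyne to the nitrogen end of the dipole. Measured from the separated molecules, every barrier here is an electronic energy at ωB97M-V/def2-TZVP//B3LYP-D3(BJ)/def2-SVP in the gas phase. 9.9 kcal/mol is the card's median barrier, and 4.4 kcal/mol to 13.3 kcal/mol holds eight of ten of its barriers. The card's test on itself: each member is left out in turn and given the median of the others; the mean absolute error is 2.7 kcal/mol, and 43% of the estimates lie within two kcal/mol. For this reaction the estimate, the median of the other members, is 9.9 kcal/mol. The barrier that the calculation finds for this reaction is 12.7 kcal/mol. Against the card's middle eight tenths this barrier lies inside the span. The estimate came out 2.8 kcal/mol too low, a miss about as large as the card's mean error of 2.7 kcal/mol. At the saddle point, the card has C9-C5 between 2.05 Å and 2.28 Å in eight of ten reactions and estimates 2.15 Å; calculated: 2.12 Å; the card has N2-C7 between 2.39 Å and 2.62 Å in eight of ten reactions and estimates 2.50 Å; calculated: 2.57 Å.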